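Which bonds have to be made and broken, and between which labelled atoms, in the step `CC(C)(C)c1cs[c:7]([N:6]=[N+:1]=[N-:3])[n:2]1>>CC(C)(C)c1cs[c:7]2[n:6][n:1][n:3][n:2]12`? The step drawn here, read from left to right, is an azide-tetrazole ring closure. N2-N3 is the new bond on the product side, and no connection between atoms is gone. The reactant is a five-membered thiazole ring that carries an azide chain on C7. C7 stands between the ring sulfur and the ring nitrogen N2. The chain runs N6, N1, N3, with N6 on C7, a formal plus charge on N1 and a formal minus charge on N3. The ring carbon next to N2 bears a tert-butyl group. The product is a bicycle with no formal charges, a thiazole ring fused to a tetrazole ring. Each of its two rings has five members. The new ring runs C7, N6, N1, N3, N2, and the two rings share C7-N2. N2 is bonded to two atoms in the reactant and to three in the product: C7, N3 and the carbon bearing the tert-butyl group. In a drawing of each side with alternating single and double bonds, C7-N6 rises to a double bond, and C7-N2 and N6-N1 each drop to a single bond. Each reaction energy is taken between the reactant and the product, each at its lowest located minimum; one set of geometries, optimised at B3LYP-D3(BJ)/def2-SVP, serves both levels; electronic energies in the gas phase are used throughout. For this step the calculation gives a reaction energy of 0.6 kcal/mol at M06-2X/def2-TZVP and of -2.2 kcal/mol at ωB97M-V/def2-TZVP; that is a shift of -2.8 kcal/mol; so the reaction energy changes sign with the level. Over 401 counted steps of this class, the median shift is -2.4 kcal/mol and eight of ten fall between -2.9 kcal/mol and -2.2 kcal/mol; among those counted, this step lies inside that span. For a further step in this class, take 2.4 kcal/mol off its reaction energy at M06-2X/def2-TZVP to estimate the one at ωB97M-V/def2-TZVP, with a margin of 0.5 kcal/mol (how far the span above reaches from its median); it is the shift's spread that the margin measures: how near either level comes to the true value is another matter. Worked on this step, 0.6 kcal/mol less 2.4 kcal/mol makes -1.8 kcal/mol; the calculation at ωB97M-V/def2-TZVP has -2.2 kcal/mol; the difference, 0.4 kcal/mol, is inside the margin.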